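`C[C:3](C)=[CH2:7].Clc1ccc([C:1](=[O:6])[O:2][OH:4])cc1>>C[C:3]1(C)[CH2:7][O:4]1.Clc1ccc([C:1]([OH:6])=[O:2])cc1`

`C[C:3](Br)=[CH2:7].Clc1ccc([C:1](=[O:6])[O:2][OH:4])cc1>>C[C@:3]1(Br)[CH2:7][O:4]1.Clc1ccc([C:1]([OH:6])=[O:2])cc1`

Read from left to right, both reactions drawn here are of one class: each is an epoxidation of an alkene by a peracid (the Prilezhaev reaction).

The peracid is the same in both reactions: a para-chlorophenyl ring carries the carbon C1, which bears the carbonyl oxygen O6 and the peroxy oxygen O2. O2 is bonded to O4, and O4 to H4. Also common to both reactions is the alkene's double bond C7-C3, with C7 a terminal methylene carbon. Three bonds form and two break, the same ones in each member. C7-O4 and C3-O4 form, which places O4 on the alkene carbons. O4-O2 breaks, O4-H4 breaks, and H4-O6 forms. C7-C3 drops to a single bond, C1-O6 drops to a single bond, and O2-C1 rises to a double bond. The two members differ at one position. In the methyl member, C3 carries two methyl groups; in the bromo member, C3 carries one methyl group and one bromine atom. The group that is changed, methyl in one member and bromo in the other, thus sits directly on C3, an atom that gains a bond to O4. One product of each reaction is an epoxide, a three-membered ring with one oxygen atom. Its ring atoms are C3, C7 and O4, and the epoxide of the bromo member is drawn with one configuration at C3. The other product, the same in both members, is para-chlorobenzoic acid, in which O2 is the carbonyl oxygen and O6 the hydroxyl oxygen bearing H4.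

The zero of both barriers is the separated molecules; no structure is optimised anew for either level: the geometries are those of B3LYP-D3(BJ)/def2-SVP; electronic energy and the gas phase apply to every barrier here; a gap is called only where it is larger than 1.0 kcal/mol. For the methyl member the barrier at M06-2X/def2-TZVP is 23.9 kcal/mol, for the bromo member it is 28.8 kcal/mol: the two lie 4.9 kcal/mol apart, and the methyl member has the lower barrier. At ωB97M-V/def2-TZVP one finds a barrier of 19.8 kcal/mol for the methyl member and of 25.1 kcal/mol for the bromo member: the methyl member has the lower barrier, by 5.3 kcal/mol. Going from M06-2X/def2-TZVP to ωB97M-V/def2-TZVP, the barrier of the methyl member moves by -4.1 kcal/mol, that of the bromo member by -3.7 kcal/mol; with its sign, as the bromo member's barrier less the methyl member's, the gap reads +4.9 kcal/mol and then +5.3 kcal/mol: a move of 0.4 kcal/mol. Among 570 counted pairs that 412 reactions of the class form, a single barrier moves by a median of 4.1 kcal/mol, the gap of a pair by a median of 0.2 kcal/mol, signs left aside; eight of ten gaps stay within 0.5 kcal/mol; where the gap is called at M06-2X/def2-TZVP, in 443 pairs, the order holds at ωB97M-V/def2-TZVP in 422, turns in none and is too close to call in 21; this pair is one of those counted. For a further pair of this class, carry the gap over from M06-2X/def2-TZVP to ωB97M-V/def2-TZVP unchanged and allow 0.5 kcal/mol, which covers eight cases of ten; a single barrier is another matter: its median move, 4.1 kcal/mol, is at least twice the gap's, 0.2 kcal/mol; these numbers leave aside how near either level comes to the truth. This pair's gap moves by 0.4 kcal/mol, within the allowance of 0.5 kcal/mol; the methyl member has the lower barrier at M06-2X/def2-TZVP and at ωB97M-V/def2-TZVP alike: the order holds.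

How often such an estimate holds was counted on some computed cases of the class; for further cases it may hold less often.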